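I start with the drawing: `[CH:3]#[N+:7][NH-:9].CO[C@H](C)[CH:4]=[O:1]>>CO[C@H](C)[C@@H:4]1[NH:9][N:7]=[CH:3][O:1]1`. C3 carries one hydrogen and a triple bond to N7. N7 bears the positive formal charge. N9 bears the negative formal charge and one hydrogen. In the other molecule, C4 is the carbonyl carbon, with O1 doubly bonded to it and one hydrogen on it. Next to C4 stands a stereocentre that carries a methoxy group and a methyl group.

As drawn, from left to right, this step is a 1,3-dipolar cycloaddition of a nitrile imine to a carbonyl group.

Two bonds form: C3-O1 and N9-C4. O1-C4 drops to a single bond. C3-N7 is triple on the left and double on the right. The product ring has five atoms: C3, N7, N9, C4 and O1. The old stereocentre stays outside that ring, as a substituent on C4.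

Now I take the saddle point of this step. How high is it? In which kind of energy do I quote it? From which zero do I count it? I fix the convention before anything else. Energies are given in electronic energy at ωB97M-V/def2-TZVP//B3LYP-D3(BJ)/def2-SVP in the gas phase, unless something else is named, and a barrier is counted from the separated molecules.

The calculation gives a barrier in electronic energy above the separated molecules at ωB97M-V/def2-TZVP//B3LYP-D3(BJ)/def2-SVP in the gas phase that comes to 5.4 kcal/mol. Now I walk through the kinds of energy, one at a time. Zero-point energy comes in next, and I write down a barrier in electronic energy with zero-point energy above the separated molecules at ωB97M-V/def2-TZVP//B3LYP-D3(BJ)/def2-SVP in the gas phase that comes to 7.2 kcal/mol. Enthalpy is my next stop, where the saddle point has a barrier in enthalpy above the separated molecules at ωB97M-V/def2-TZVP//B3LYP-D3(BJ)/def2-SVP in the gas phase that comes to 6.4 kcal/mol.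

Then I turn to free energy. The free energy of activation is what separates the saddle point from the starting state once enthalpy and the temperature-weighted entropy term are both counted. For this step I find a barrier in free energy (harmonic, 1 atm) above the separated molecules at ωB97M-V/def2-TZVP//B3LYP-D3(BJ)/def2-SVP in the gas phase that comes to 18.8 kcal/mol. I swap the treatment of the low modes and note a barrier in free energy (low modes after Grimme, 1 atm) above the separated molecules at ωB97M-V/def2-TZVP//B3LYP-D3(BJ)/def2-SVP in the gas phase that comes to 19.4 kcal/mol. Now the standard state. The harmonic route carries a barrier in free energy (harmonic, 1 M) above the separated molecules at ωB97M-V/def2-TZVP//B3LYP-D3(BJ)/def2-SVP in the gas phase that comes to 16.9 kcal/mol. The route with the low modes after Grimme carries a barrier in free energy (low modes after Grimme, 1 M) above the separated molecules at ωB97M-V/def2-TZVP//B3LYP-D3(BJ)/def2-SVP in the gas phase that comes to 17.5 kcal/mol.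

So far I have counted from the separated molecules. The two molecules also form a complex, and that minimum at the reactant end of the path is a starting point of its own. From there I read a barrier in electronic energy above the complex of the two partners at ωB97M-V/def2-TZVP//B3LYP-D3(BJ)/def2-SVP in the gas phase that comes to 9.3 kcal/mol. The same saddle point also has a barrier in enthalpy above the complex of the two partners at ωB97M-V/def2-TZVP//B3LYP-D3(BJ)/def2-SVP in the gas phase that comes to 8.9 kcal/mol. I note one more figure from this zero: a barrier in free energy (low modes after Grimme, 1 M) above the complex of the two partners at ωB97M-V/def2-TZVP//B3LYP-D3(BJ)/def2-SVP in the gas phase that comes to 12.5 kcal/mol.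

Now the distance between the two zeros. Counted from the complex of the two partners the barrier in electronic energy at B3LYP-D3(BJ)/def2-SVP in the gas phase is 4.9 kcal/mol higher than counted from the separated molecules. Keep basis-set superposition in mind: with a double-zeta basis, partners that sit close use each other's basis functions, so the complex and the saddle point both come out a few kcal/mol too low relative to the separated molecules.

Where does the step lead? The path has a -47.6 kcal/mol reaction energy in electronic energy between the minima at the two ends of the path at B3LYP-D3(BJ)/def2-SVP in the gas phase. The step shows a -54.8 kcal/mol reaction energy in electronic energy between the minima at the two ends of the path at ωB97M-V/def2-TZVP//B3LYP-D3(BJ)/def2-SVP in the gas phase.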